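`C=C/[CH:2]=[N+:4](/C)[O-:9].N#CC[C:3]#[CH:7]>>C=C[C@H:2]1[N:4](C)[O:9][C:3](CC#N)=[CH:7]1`

`C/[N+:4]([O-:9])=[CH:2]/C1CC1.N#CC[C:3]#[CH:7]>>C[N:4]1[O:9][C:3](CC#N)=[CH:7][C@@H:2]1C1CC1`

Taken from left to right as drawn, the one reaction is a 1,3-dipolar cycloaddition of a nitrone to an alkyne and so is the other.

Same in the vinyl member and the cyclopropyl member: the left-hand side holds the alkyne, with a hydrogen on C7 and a cyanomethyl group on C3, and the nitrone unit, where C2 is double-bonded to N4, and N4 carries a methyl group and O9. The formal charges there are plus on N4 and minus on O9. The right-hand side of each member is one molecule, with a five-membered ring of C2, N4, O9, C3 and C7. Two bonds are new on that side: C2-C7 forms and O9-C3 forms, and these close the ring. The formal charges on N4 and O9 are gone. C2-N4 drops to a single bond. C7-C3, a triple bond on the left, is a double bond on the right. No pair of bonded atoms comes apart anywhere in the drawing. The one changed group stands on C2: a vinyl group in the vinyl member, a cyclopropyl group in the cyclopropyl member. It sits on C2 on both sides, directly on an atom whose bonds change. On the right, C2 is the ring carbon between N4 and C7.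

The four numbers rest on the structures optimised at B3LYP-D3(BJ)/def2-SVP; a difference of 1.0 kcal/mol or less is too close to call; above that, the lower reaction energy is the more negative or less positive one; both reaction energies are defined alike: the difference between the separate, relaxed molecules of the two sides, with the left-hand side subtracted; what is compared throughout is the electronic reaction energy in the gas phase.

For the reaction energy at B3LYP-D3(BJ)/def2-SVP the calculation returns -46.3 kcal/mol for the vinyl member and -53.2 kcal/mol for the cyclopropyl member: a difference of 6.9 kcal/mol, and the cyclopropyl member lies lower.

Taken at ωB97M-V/def2-TZVP, the reaction energy is -49.4 kcal/mol in the vinyl member's case and -54.1 kcal/mol in the cyclopropyl member's; the two differ by 4.7 kcal/mol, with the cyclopropyl member the lower.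

On paper, the cyclopropyl member's reaction forwards and the vinyl member's backwards add up to an exchange, whose energy is the cyclopropyl member's reaction energy less the vinyl member's.

The shifts from B3LYP-D3(BJ)/def2-SVP to ωB97M-V/def2-TZVP are -3.1 kcal/mol (the vinyl member) and -0.9 kcal/mol (the cyclopropyl member); the difference between the two changes by 2.2 kcal/mol, from -6.9 kcal/mol to -4.7 kcal/mol.

The count for this class covers 293 pairs built from 297 reactions: the median sizes are 0.9 kcal/mol for the shift of a reaction energy and 0.7 kcal/mol for the change of a difference; in eight pairs out of ten the change stays at 1.9 kcal/mol or less; 188 pairs can be ranked at B3LYP-D3(BJ)/def2-SVP, and at ωB97M-V/def2-TZVP the ranking is unchanged in 174, reversed in none and lost, as too close, in 14; this pair is part of that count.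

If the pair is a new one of this class, carry the difference at B3LYP-D3(BJ)/def2-SVP over unchanged; eight times out of ten the difference at ωB97M-V/def2-TZVP lies within 1.9 kcal/mol of that; of the 188 ranked pairs the ranking survives in 174; single reaction energies are shifted more, but less than twice as much: 0.9 kcal/mol against 0.7 kcal/mol in the median; the 1.9 kcal/mol reflects how the differences scatter, not how accurate either level is.

For this pair the rule is off by 2.2 kcal/mol, a miss outside the 1.9 kcal/mol that covers eight pairs in ten; the cyclopropyl member stays the lower member, at B3LYP-D3(BJ)/def2-SVP and at ωB97M-V/def2-TZVP.

How often such an estimate holds was counted on some computed cases of the class; for further cases it may hold less often.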